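What does it cost to carry one hydrogen from a methyl group, along a whole chain of atoms, onto the far end of a nitrile imine? The step as drawn is `C[C:2]#[N+:6][N-:5]/[C:7](C)=[C:4](/[N+](=O)[O-])[CH3:1]>>C/[CH:2]=[N:6]/[N:5]=[C:7](/C)[C:4]([N+](=O)[O-])=[CH2:1]`. As drawn, from left to right, this step is a [1,6] shift of hydrogen from a methyl group, cis to the dipole on the far carbon of the vinyl group, to the nitrile carbon of an N-vinyl nitrile imine, giving an azine. This shift is one of two rival steps of this nitrile imine, and this calculation does not show it to beat the other, ring closure to a 4H-pyrazole.

Start with the drawing. H1 sits on C1, the methyl carbon attached to C4. C4 also carries the nitro group and is double-bonded to C7. C7 carries a methyl group of its own and N5. N5 is joined to N6, and N6 is triply bonded to C2, which bears the remaining methyl group. One bond forms, H1-C2, and one breaks, H1-C1. The drawing also asks for a reshuffle along the chain: C1-C4 rises to a double bond, C4-C7 drops to a single bond, C7-N5 rises to a double bond, and N6-C2 drops from triple to double.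

That leaves some open questions. Where does H1 stand at the saddle point? Does the chain keep pace with the hydrogen? Does H1 cross carrying a charge?

For scale, the path begins with H1-C1 at 1.10 Å at the reactant end of the path and finishes with H1-C2 at 1.10 Å at the product end of the path. Between those two ends, the optimised saddle point has lengths of 1.37 Å for H1-C2 and 1.34 Å for H1-C1 at the transition state.

Bond orders are Wiberg bond orders in the IAO basis and charges are IAO charges, at B3LYP-D3(BJ)/def2-SVP. Has the hydrogen gone further from its old carbon than toward its new one? At the transition state, H1-C1 and H1-C2 are about equally far along. In numbers, H1-C2 stands at 46% of its change in bond order at the transition state, and H1-C1 stands at 48% of its change in bond order.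

Now the chain. At the carbon end, the saddle point has a C1-C4 bond order of 1.28 beside a C4-C7 bond order of 1.34. At the nitrogen end stand a C7-N5 bond order of 1.38 and an N6-C2 bond order of 2.01. Placing the whole event on the path, the path has a single stage, and the transition state is central.

What about the charge on the travelling hydrogen? The path starts with H1 with a charge of 0.13 e at the reactant end of the path and reaches H1 with a charge of 0.12 e at the transition state. The carbon it leaves appears as C1 with a charge of -0.40 e at the reactant end of the path and C1 with a charge of -0.33 e at the transition state.

Now the price. The setting, unless another is named: electronic energy, PBE0-D3(BJ)/def2-TZVP//B3LYP-D3(BJ)/def2-SVP, the gas phase, with a barrier measured from the minimum at the reactant end of the path. How high is the barrier, and how much does it move with the method? Across the methods tried, one set of structures, the saddle point and the minima on both sides as optimised at B3LYP-D3(BJ)/def2-SVP, gives a barrier in electronic energy above the minimum at the reactant end of the path in the gas phase of 21.3 kcal/mol at B3LYP-D3(BJ)/def2-SVP, 26.8 kcal/mol at M06-2X/def2-TZVP, 24.3 kcal/mol at ωB97M-V/def2-TZVP, 23.2 kcal/mol at ωB97X-D/def2-SVP and 20.8 kcal/mol at PBE0-D3(BJ)/def2-TZVP.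

What does a continuum solvent do to that figure? At B3LYP-D3(BJ)/def2-SVP, in electronic energy, the SMD (solvation model based on density) continuum model of toluene in place of the gas phase raises the barrier, counted from the minimum at the reactant end of the path, by 2.3 kcal/mol. For the other solvent tried, at B3LYP-D3(BJ)/def2-SVP, in electronic energy, the SMD (solvation model based on density) continuum model of acetonitrile in place of the gas phase raises the barrier, counted from the minimum at the reactant end of the path, by 3.6 kcal/mol.

Where does the step end? The azine lies at a reaction energy that comes to -16.2 kcal/mol between the minima at the two ends of the path, in electronic energy at PBE0-D3(BJ)/def2-TZVP//B3LYP-D3(BJ)/def2-SVP in the gas phase. This step's reaction energy is better taken from ωB97M-V/def2-TZVP, which on the same geometries gives -23.4 kcal/mol.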